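What sits on the reacting atoms? In `COC(=O)[N:5]=[N+:3]=[N-:7]` the ester group stands on N5, N3 is the middle nitrogen of the chain, and N7 is bare at its end. In `CC(C)/[CH:2]=[CH:1]\C` the double bond joins C1, which carries a methyl group, to C2, which carries an isopropyl group. Each alkene carbon thus bears one alkyl group, and the two groups differ. Two pairings of the chain ends with the alkene carbons are open. Path 2 is drawn as `COC(=O)[N:5]=[N+:3]=[N-:7].CC(C)/[CH:2]=[CH:1]\C>>COC(=O)[N:5]1[N:3]=[N:7][C@@H:1](C)[C@H:2]1C(C)C`. There N5-C2 forms and N7-C1 forms. Path 1 is drawn as `COC(=O)[N:5]=[N+:3]=[N-:7].CC(C)/[CH:2]=[CH:1]\C>>COC(=O)[N:5]1[N:3]=[N:7][C@@H:2](C(C)C)[C@H:1]1C`. There N5-C1 forms and N7-C2 forms. On either path C1-C2 drops to a single bond, and so does N5-N3. Either product is a five-membered ring of three nitrogens and two carbons.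

What can the structures alone offer before any number is admitted? One would expect the ester group to leave the azide short of electrons. The forecaster reasoned that the filled orbital of the alkene would then meet the empty orbital of the azide. It reasoned that N7 would be the electrophilic end and would seek the alkene carbon with the larger share of that filled orbital. It thought that isopropyl would release slightly more electrons than methyl, and it judged that N7 would do best on C2. The forecaster argued that N5 would do best on C1, with only a methyl group there. It argued that path 2 would place the group on N5 right beside the isopropyl group in the forming ring. The forecaster expected that path 1 would have the lower barrier.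

What follows is electronic energy at ωB97M-V/def2-TZVP on geometries from B3LYP-D3(BJ)/def2-SVP in the gas phase, with each barrier counted from the separated molecules, wherever nothing else is named. On the barriers themselves, the blind forecast that path 1 would have the lower barrier does not hold: the barrier in electronic energy above the separated molecules at ωB97M-V/def2-TZVP//B3LYP-D3(BJ)/def2-SVP in the gas phase on path 2, 21.0 kcal/mol, and that on path 1, 20.9 kcal/mol, are about the same.

A sceptic then wants to see the saddle points. The reacting atoms form a ring of five atoms on each path. Where along the path does each saddle point stand? The transition state is early in both paths. What separates the two barriers, stated as a single gap? The barrier in electronic energy above the separated molecules at ωB97M-V/def2-TZVP//B3LYP-D3(BJ)/def2-SVP in the gas phase of path 1 and that of path 2 lie 0.1 kcal/mol apart, which counts as about the same. Can a gap of that size carry a verdict between the paths? Path 1 and path 2 lie too close to name a winner.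

What, then, differs at all between the two saddle points? The contacts that become the new ring bonds are the place to look. With N7 on the methyl-bearing carbon, N7-C1 at the transition state of path 2, 2.10 Å, is shorter than N5-C2, 2.26 Å. With N7 on the isopropyl-bearing carbon, N5-C1 at the transition state of path 1, 2.21 Å, is longer than N7-C2, 2.16 Å. Do these lengths stand for a difference in progress? That question needs bond orders, and a definition of them. The bond orders are of Wiberg's kind, in the IAO basis, at B3LYP-D3(BJ)/def2-SVP. The two paths are about the same in the mean share of their change in bond order that the two forming bonds have made and the synchronicity, all at the transition state.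

The products come next. Both rings hold the same atoms, with the two alkyl groups swapped between the two carbons. What does that swap mean for the energy of the whole reaction? The reaction energy in electronic energy between the separate, relaxed molecules of the two sides at ωB97M-V/def2-TZVP//B3LYP-D3(BJ)/def2-SVP in the gas phase on path 2, -32.0 kcal/mol, is higher than that on path 1, -33.8 kcal/mol.

A last doubt concerns the energy method itself. What does the method behind the geometries give for the two barriers? The barrier in electronic energy above the separated molecules at B3LYP-D3(BJ)/def2-SVP in the gas phase on path 2, 13.1 kcal/mol, and that on path 1, 13.3 kcal/mol, are about the same.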